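Let us start with what the forecaster could see, and what not. On the board it had the two drawn molecules, the ring they close to, the list of bonds that change, and the level at which the answer was wanted. It saw no length, no energy, no bond order from the calculation. To fix the names before we go on: partner A is `[CH:8]#[N+:4][CH2-:5]`, which bears N4, C5 and C8, and partner B is `[CH2:3]=[C:2](C)C(F)(F)F`, which bears C2 and C3. The whole event, with labels, is `[CH:8]#[N+:4][CH2-:5].C[C:2](C(F)(F)F)=[CH2:3]>>C[C@:2]1(C(F)(F)F)[CH:8]=[N:4][CH2:5][CH2:3]1`. Reading the drawing only: C8-C2 forms and C5-C3 forms, and the product `C[C@:2]1(C(F)(F)F)[CH:8]=[N:4][CH2:5][CH2:3]1` is a five-membered ring. C2 carries a methyl group and a trifluoromethyl group, while C3 is a plain methylene end. On the other molecule both carbon ends carry only hydrogens.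

Now the reasoning toward the guesses. The forecaster reasoned, probably mistakenly, that C5 is the nucleophilic end of its molecule; in this nitrile ylide C8 is more likely the nucleophilic carbon. It reasoned that the trifluoromethyl group pulls electron density out of the double bond, so that C3 should be the place where such a carbon attacks. A dipole that reacts through its own filled orbital should meet an alkene of this kind easily, so the forecaster expected the climb to be cheaper than with an unactivated alkene. Against that, the forecaster thought that closing a bond at the doubly substituted C2 would cost something. It weighed the one against the other to arrive at its guessed barrier. For the geometry, the forecaster pictured C5 reaching C3 first, so C5-C3 should be the tighter contact at the saddle point. C8-C2 was expected to trail, since the forecaster judged C8 the less reactive end, following its premise about C5, and C2 the encumbered carbon. Finally, the forecaster argued that a cheap climb with a great release of heat should give a saddle point that still looks like the starting molecules, with both contacts stretched.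

So much for the view from the structures alone. We turn to the optimised saddle point and take the two contacts one at a time. At the substituted carbon we find C8-C2 at 2.44 Å at the transition state. The forecast of 2.80 Å for C8-C2 came out 0.36 Å too long. At the methylene end the same structure has C5-C3 at 2.48 Å. On this second contact, the forecast of 2.22 Å for C5-C3 came out 0.26 Å too short. Set side by side, C8-C2 at the transition state, 2.44 Å, is shorter than C5-C3, 2.48 Å.

Lengths are one measure, bond orders another. A word on definitions before we use them: the bond orders are of Wiberg's kind, in the IAO basis and the charges are IAO charges, at B3LYP-D3(BJ)/def2-SVP. By that measure, C8-C2 has made 22% of its change in bond order at the transition state, and C5-C3 has made 24% of its change in bond order. The alkene itself appears as C2-C3 with a bond order of 1.66. For the course of the whole path, along the path C5-C3 and C8-C2 change together, and the path runs in one stage. Where on the way from reactants to ring does the saddle point sit? The blind forecast that the transition state would be early holds: this is an early transition state.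

Before the energies we look at the frontier orbitals of the separate molecules, which tell us which pairing lies closer: the gap from the HOMO of partner A to the LUMO of partner B at B3LYP-D3(BJ)/def2-SVP, 5.2 eV, is smaller than the gap from the HOMO of partner B to the LUMO of partner A at B3LYP-D3(BJ)/def2-SVP, 7.4 eV.

That leaves the height of the climb, and here we need a convention: unless something else is named, an energy here is an enthalpy at M06-2X/def2-TZVP on geometries from B3LYP-D3(BJ)/def2-SVP in the gas phase, and a barrier is counted from the separated molecules. For the ring closure as a whole, we get a reaction energy in enthalpy between the separate, relaxed molecules of the two sides at M06-2X/def2-TZVP//B3LYP-D3(BJ)/def2-SVP in the gas phase that comes to -68.8 kcal/mol. How does the medium touch the climb? In the one model, going from the gas phase to the SMD (solvation model based on density) continuum model of toluene at B3LYP-D3(BJ)/def2-SVP, in electronic energy, moves the barrier, counted from the separated molecules, by 0.1 kcal/mol, which counts as about the same. In another, going from the gas phase to a conductor-like polarizable continuum model of acetonitrile at B3LYP-D3(BJ)/def2-SVP, in electronic energy, raises the barrier, counted from the separated molecules, by 1.5 kcal/mol. The functionals can be lined up on one and the same geometry: with the saddle point and the minima on both sides kept as optimised at B3LYP-D3(BJ)/def2-SVP, the barrier in enthalpy above the separated molecules in the gas phase comes to 3.1 kcal/mol at B3LYP-D3(BJ)/def2-SVP, 3.9 kcal/mol at PBE0-D3(BJ)/def2-TZVP, 5.2 kcal/mol at ωB97X-D/def2-SVP, 7.5 kcal/mol at ωB97X-D/def2-TZVP and 5.8 kcal/mol at M06-2X/def2-TZVP. The entry we underline on the board is a barrier of 5.8 kcal/mol in enthalpy above the separated molecules at M06-2X/def2-TZVP//B3LYP-D3(BJ)/def2-SVP in the gas phase. The blind forecast of 7.0 kcal/mol for the barrier in enthalpy above the separated molecules at M06-2X/def2-TZVP//B3LYP-D3(BJ)/def2-SVP in the gas phase came out 1.2 kcal/mol too high, which counts as a hit.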